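`C[N:4]=[N+:1]=[N-:2].c1cc([C:5]#[CH:9])ccn1`

Two bonds have to be made: N4-C5 and N2-C9, in `C[N:4]=[N+:1]=[N-:2].c1cc([C:5]#[CH:9])ccn1>>C[n:4]1[n:1][n:2][cH:9][c:5]1-c1ccncc1`. As drawn, from left to right, this step is a 1,3-dipolar cycloaddition of an azide to an alkyne. I read the left side atom by atom. N4 carries the methyl group. N1 is the central atom of the azide and bears the formal positive charge. N2 is its terminal nitrogen and bears the formal negative charge. C5 carries the pyridine ring. C9 carries the hydrogen. That settles the connections: N4 joins the carbon with the pyridine ring, and N2 joins the carbon with the hydrogen. I commit to that map.

N1 stays bonded to N2 and to N4. C5 stays bonded to C9. C5-C9 is a triple bond as drawn on the left, and in the drawn product it is a ring bond. N1-N2 is drawn double on the left, and in the drawn product it is a ring bond too. I count the atoms of the new ring in the product and get five: three nitrogens and two carbons. The methyl group and the pyridine ring stay on as substituents of that ring. No atom leaves either partner, so the product holds every atom of both.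

The structures give me the map. They leave open the height of the climb and the place of its top. Now I go along the path, and I fix my terms here: unless something else is named, barriers are counted from the complex of the two partners and given in electronic energy, in the gas phase, at B3LYP-D3(BJ)/def2-SVP. By bond order is meant the Wiberg bond order in the IAO basis, by charge the IAO charge. The path runs in one stage.

I start with the atom pairs N4 and C5, N2 and C9. The calculation finds that the point at 2% of the stretch of the path in which the bonds change has an electronic energy at B3LYP-D3(BJ)/def2-SVP in the gas phase of 12.0 kcal/mol above the complex of the two partners, with 2.49 Å for N4-C5 (bond order 0.07), 2.47 Å for N2-C9 (0.08).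

How high is the barrier? The calculation puts on this step a barrier that comes to 18.8 kcal/mol in electronic energy above the complex of the two partners at B3LYP-D3(BJ)/def2-SVP in the gas phase. Beside it stands a barrier that comes to 22.7 kcal/mol in electronic energy above the complex of the two partners at ωB97M-V/def2-TZVP//B3LYP-D3(BJ)/def2-SVP in the gas phase.

How far have the forming bonds come at the transition state? In the computed structure, the two forming bonds have made 22% of their change in bond order at the transition state, on average: by that measure (under 40% early, over 60% late) it is early; where it lies on the way, in per cent of the stretch, is another measure.

Where does the transition state lie? Along the computed path, the transition state lies at 30% of the stretch of the path in which the bonds change. I look at N4-C5 and N2-C9 there. In the calculation, the point at 30% of the stretch of the path in which the bonds change has an electronic energy at B3LYP-D3(BJ)/def2-SVP in the gas phase of 18.8 kcal/mol above the complex of the two partners, with 2.23 Å for N4-C5 (bond order 0.25), 2.12 Å for N2-C9 (0.33).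

The point at 30% of that stretch is not the path's end: its energy stands 87.0 kcal/mol above the minimum at the product end of the path. The step has a -68.2 kcal/mol reaction energy in electronic energy between the minima at the two ends of the path at B3LYP-D3(BJ)/def2-SVP in the gas phase.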